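The bonds that have to change can be read from the labels in `C[C:5]1(C)[C:8](=O)[O:4][C@@H:2]1C1CCC1>>C[C:5](C)=[C:8]=O.C1CC([CH:2]=[O:4])C1`. C5-C2 breaks and O4-C8 breaks. C5-C8 rises to a double bond, and C2-O4 rises to a double bond. Any synthetic chemist can place the atoms at a glance: C5 carries the two methyl groups, C8 is the carbonyl carbon of the lactone, O4 is the ring oxygen, and C2 carries one hydrogen and the cyclobutyl group. The lactone ring as drawn has four atoms, and that is the ring that comes apart. The cyclobutyl ring and both methyl groups simply ride along.

As drawn, from left to right, this step is a [2+2] cycloreversion of a beta-lactone to a ketene and a carbonyl compound.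

Before anyone plans around a figure for this step, a few plain questions need answers. How high is the saddle point? From which point on the energy surface is that height counted? And how much does the figure move when a different method prices the same structures?

Some ground rules come next: the level is ωB97M-V/def2-TZVP//B3LYP-D3(BJ)/def2-SVP in the gas phase and the energies are given in electronic energy, unless something else is named; a barrier is counted from the reactant at its lowest located minimum. For the lactone, this step carries a 62.1 kcal/mol barrier in electronic energy above the reactant at its lowest located minimum at ωB97M-V/def2-TZVP//B3LYP-D3(BJ)/def2-SVP in the gas phase.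

Only one molecule enters this step, so there is a single reactant to start from. Following the path down from the saddle point toward the lactone ends in a minimum, and that minimum is a starting point of its own. The calculation has a 62.1 kcal/mol barrier in electronic energy above the minimum at the reactant end of the path at ωB97M-V/def2-TZVP//B3LYP-D3(BJ)/def2-SVP in the gas phase.

What happens to the height when the structures stay put and only the energy method changes? On the geometries optimised at B3LYP-D3(BJ)/def2-SVP, the saddle point's and those of the minima on both sides, the barrier in electronic energy above the reactant at its lowest located minimum in the gas phase comes to 57.0 kcal/mol at B3LYP-D3(BJ)/def2-SVP, 62.8 kcal/mol at M06-2X/6-31G(d), 64.1 kcal/mol at ωB97X-D/6-311+G(d,p), 63.8 kcal/mol at ωB97X-D/def2-TZVP and 62.1 kcal/mol at ωB97M-V/def2-TZVP.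

How far does each of the newer figures sit from the one that came with the geometries? Set against B3LYP-D3(BJ)/def2-SVP, M06-2X/6-31G(d)//B3LYP-D3(BJ)/def2-SVP raises the barrier, counted from the reactant at its lowest located minimum, by 5.9 kcal/mol, both in electronic energy in the gas phase. The next comparison is this one: set against B3LYP-D3(BJ)/def2-SVP, ωB97X-D/6-311+G(d,p)//B3LYP-D3(BJ)/def2-SVP raises the barrier, counted from the reactant at its lowest located minimum, by 7.1 kcal/mol, both in electronic energy in the gas phase. The third comparison is this one: set against B3LYP-D3(BJ)/def2-SVP, ωB97X-D/def2-TZVP//B3LYP-D3(BJ)/def2-SVP raises the barrier, counted from the reactant at its lowest located minimum, by 6.9 kcal/mol, both in electronic energy in the gas phase.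

That leaves the destination of the step, the pair `CC(C)=C=O` and `O=CC1CCC1`. Getting there from the lactone involves a reaction energy in electronic energy between the minima at the two ends of the path at ωB97M-V/def2-TZVP//B3LYP-D3(BJ)/def2-SVP in the gas phase that comes to 33.6 kcal/mol. Beside it stands a reaction energy in electronic energy between the minima at the two ends of the path at B3LYP-D3(BJ)/def2-SVP in the gas phase that comes to 29.8 kcal/mol.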